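Look at the groups beside the reacting atoms in `N#C[C:4](=[CH2:1])[CH-:6][N+:3]#[C:9]c1ccccc1F>>N#C[C:4]1=[CH:6][N:3]=[C:9](c2ccccc2F)[CH2:1]1`: C9 carries an ortho-fluorophenyl ring, and C4, the inner carbon of the vinyl unit, carries a cyano group. As drawn, from left to right, this step is a 1,5-electrocyclisation of a C-vinyl nitrile ylide. The reactant is an open chain with two formal charges on neighbouring atoms: C6 bears one hydrogen and the negative charge, and N3, bonded to it, bears the positive charge. N3 is triply bonded to C9 at one end of the chain, and C4 joins C6 to the terminal methylene carbon C1 through a double bond at the other. The one new sigma bond is C9-C1, which joins the two chain ends. C4-C1 drops to a single bond, C6-C4 rises to a double bond, and the triple bond C9-N3 becomes a double bond. What is new in the product is a neutral five-membered ring of C1, C4, C6, N3 and C9, in which C1 is a ring methylene lying between C9 and C4. Counted from the reactant at its lowest located minimum: electronic energies, gas phase, geometries from B3LYP-D3(BJ)/def2-SVP throughout. 13.2 kcal/mol at B3LYP/def2-SVP, 11.8 kcal/mol at B3LYP-D3(BJ)/def2-SVP: this step's barrier moves by -1.4 kcal/mol between the two. The moves of 145 steps computed alike in its class have the median -1.1 kcal/mol; eight of ten of those steps lie between -2.5 kcal/mol and -0.3 kcal/mol: this step lies inside that span. The median move of the class, -1.1 kcal/mol, falls short of the allowance in size, so the allowance weighs more; on a next step computed alike the B3LYP/def2-SVP barrier and the class's median together estimate the barrier that B3LYP-D3(BJ)/def2-SVP would give, allowance 1.4 kcal/mol: no fewer than eight of ten counted steps lay within the allowance. Taken as it is, this step's barrier at B3LYP/def2-SVP misses the one at B3LYP-D3(BJ)/def2-SVP by 1.4 kcal/mol; adding the median gives 12.1 kcal/mol and leaves 0.3 kcal/mol: within the allowance. This step is one of the 145 steps counted.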